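`COC(=O)[C:6]1=[CH:8][CH:1]=[CH:4][CH2:2][S:5]1>>COC(=O)[C:6](/[CH:8]=[CH:1]\[CH:4]=[CH2:2])=[S:5]`

`Clc1cccc([C:6]2=[CH:8][CH:1]=[CH:4][CH2:2][S:5]2)c1>>Clc1cccc([C:6](/[CH:8]=[CH:1]\[CH:4]=[CH2:2])=[S:5])c1`

The two reactions shown share their class: either one, taken from left to right as drawn, is a six-electron ring opening of a 2H-thiopyran, in which the bond from sulfur to the saturated ring carbon breaks, to an open-chain thiocarbonyl compound with a cis middle double bond.

The single change between the two structures is one group: a methoxycarbonyl group in the methoxycarbonyl member, a 3-chlorophenyl group in the 3-chlorophenyl member. The left-hand side of each reaction is a six-membered ring of one sulfur atom and five carbon atoms, with two carbon-carbon double bonds in it. The right-hand side is an open chain with a thiocarbonyl group at one end and a methylene end at the other. In both members S5-C2 breaks, and the right-hand side has no bond between these two atoms. S5-C6 rises to a double bond, which is the thiocarbonyl group. C2-C4 rises to a double bond, with C2 as the methylene end. C1-C8 rises to a double bond in the middle of the chain. C4-C1 drops to a single bond, and C8-C6 drops to a single bond. The changed group sits on C6 on both sides, directly on an atom whose bonds change: on the left-hand side C6 is a ring carbon bonded to S5, on the right-hand side it is the thiocarbonyl carbon. The methoxycarbonyl group is joined to C6 through its carbonyl carbon, the 3-chlorophenyl group through a ring carbon.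

Lower means further towards the negative; at 1.0 kcal/mol or less apart, two reaction energies are too close to call; structures are not part of the comparison: reactants and products are the gas-phase ones in both media; only the medium changes; the reaction energies stay electronic and at B3LYP-D3(BJ)/def2-SVP; one definition serves both members: right-hand side less left-hand side, taken between the reactant and the product, each at its lowest located minimum.

The methoxycarbonyl member's reaction energy in the gas phase amounts to 19.2 kcal/mol, the 3-chlorophenyl member's to 15.7 kcal/mol; the difference comes to 3.5 kcal/mol, and the lower value belongs to the 3-chlorophenyl member.

In a conductor-like polarizable continuum model of acetonitrile, 19.3 kcal/mol is computed as the reaction energy of the methoxycarbonyl member, 15.0 kcal/mol as that of the 3-chlorophenyl member; the difference comes to 4.3 kcal/mol, and the lower value belongs to the 3-chlorophenyl member.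

Run the 3-chlorophenyl member's reaction forwards and the methoxycarbonyl member's backwards, on paper: the energy of that exchange is the 3-chlorophenyl member's reaction energy less the methoxycarbonyl member's.

Between the gas phase and the conductor-like model of acetonitrile the shifts in reaction energy are +0.1 kcal/mol for the methoxycarbonyl member, -0.7 kcal/mol for the 3-chlorophenyl member: the difference goes from -3.5 kcal/mol to -4.3 kcal/mol, a change of 0.8 kcal/mol.

Within the class (222 counted pairs from 205 reactions), by size, reaction energies shift by 1.5 kcal/mol in the median and differences change by 0.6 kcal/mol; eight in ten differences change by no more than 1.3 kcal/mol; a lower member is named in the gas phase in 181 pairs; in the conductor-like model of acetonitrile that member stays lower in 173, gives way in none, and the call is too close in 8; that count includes this pair.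

For a pair of the class that was not counted, take the difference in the conductor-like model of acetonitrile to be its value in the gas phase: within 1.3 kcal/mol of that value eight times out of ten; in 173 of the 181 ranked pairs the lower member stays the same; single reaction energies are shifted at least twice as much, 1.5 kcal/mol against 0.6 kcal/mol in the median; the 1.3 kcal/mol reflects how the differences scatter, not how accurate the continuum model is.

The rule, applied to this pair, misses by 0.8 kcal/mol, within the 1.3 kcal/mol allowed; the ranking is the same both times: the 3-chlorophenyl member lies lower in the gas phase and in the conductor-like model of acetonitrile.

How often such an estimate holds was counted on some computed cases of the class; for further cases it may hold less often.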